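Problem. Consider the rearrangement `C[CH:6](C)[N+:3](O)(CN)[O-:9]>>C[CH:6](C)[O:9][N:3](O)CN`. How high is the barrier, and which of the two changing bonds has come further at the transition state? On the convention wanted: energies are given in electronic energy at B3LYP-D3/TZVP in the gas phase, unless something else is named, and a barrier is counted from the reactant as the data set optimised it on its own. The energies are the RGD1 data set's own, at B3LYP-D3/TZVP; the set assigned the saddle point to this reaction with a trained classifier and reports no path followed from it at a DFT level; bond orders and charges are ours, at B3LYP-D3(BJ)/def2-SVP on the data set's geometries.

Solution. The drawn structures are read before anything else. In the reactant `C[CH:6](C)[N+:3]([O-:9])(O)CN` the nitrogen N3 carries a formal positive charge and four substituents: the isopropyl carbon C6, a hydroxyl group, an aminomethyl group and the oxide oxygen O9, which carries the formal negative charge. In the product `C[CH:6](C)[O:9][N:3](O)CN` the isopropyl carbon sits on O9, N3 has three substituents, and no formal charges are drawn. Two bonds change between the two pictures. C6-N3 breaks. C6-O9 forms. N3 and O9 are bonded to each other on both sides, so the reacting atoms C6, N3 and O9 form a ring of three atoms at the saddle point. The product side is one molecule.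

The geometry of that ring is the next question. The forecaster reasoned that the secondary carbon could carry partial positive charge at the saddle point. It reasoned that C6 would therefore bridge the two heteroatoms as a cation-like fragment, and it expected stretched partial bonds of like length to both. The calculation gives lengths of 2.06 Å for C6-O9 and 2.00 Å for C6-N3 at the transition state. On the forming bond, the forecast of 2.00 Å for C6-O9 came out 0.06 Å too short, which counts as a hit. On the breaking bond, the forecast of 2.05 Å for C6-N3 came out 0.05 Å too long, which counts as a hit.

Lengths alone leave open how far each bond has changed, and bond orders are needed for that; bond orders are Wiberg bond orders in the IAO basis and charges are IAO charges, at B3LYP-D3(BJ)/def2-SVP on the data set's geometries. The saddle point shows a bond order of 0.34 for C6-N3 at the transition state and a bond order of 0.30 for C6-O9. On how far each has come: C6-N3 stands at 62% of its change in bond order, and C6-O9 stands at 28% of its change in bond order. On the comparison that the problem asks for: at the transition state, C6-O9 is less advanced than C6-N3. The charges in the ring come out as 0.17 e on C6 at the transition state, 0.13 e on N3 and -0.61 e on O9.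

The height of the barrier remains. The forecaster thought that the substituents on nitrogen would make N3 a good leaving group for the migrating carbon. It reasoned that they should ease the step by stabilising the hydroxylamine fragment that emerges. The forecaster held that a shift of one atom over the nitrogen-oxygen bond should still be costly, because it expected poor overlap in a three-centre arrangement. For this step the calculation gives a 56.9 kcal/mol barrier in electronic energy at B3LYP-D3/TZVP in the gas phase (above the reactant as the data set optimised it on its own). On the height of the barrier, the blind forecast of 32.0 kcal/mol for the barrier in electronic energy at B3LYP-D3/TZVP in the gas phase (above the reactant as the data set optimised it on its own) came out 24.9 kcal/mol too low. Between the two sides the calculation gives a reaction energy of -7.4 kcal/mol in electronic energy at B3LYP-D3/TZVP in the gas phase (between the molecules of the two sides, each as the data set optimised it on its own). For the way back it gives a 64.3 kcal/mol reverse barrier in electronic energy at B3LYP-D3/TZVP in the gas phase (above the product as the data set optimised it on its own).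

Answer: a barrier of 56.9 kcal/mol in electronic energy at B3LYP-D3/TZVP in the gas phase (above the reactant as the data set optimised it on its own); C6-N3 further along than C6-O9 at the transition state.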